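Look at the reactant `N#[C:8][CH2:9]/[N:2]=[N:6]/N` with me and read what sits where. C9 is a methylene carbon. On one side it carries the cyano group through C8, on the other it is bonded to N2. N2 is doubly bonded to N6, and N6 bears an amino group. Now look at the product `N#[C:8][N:6](N)[N:2]=[CH2:9]`. The cyano carbon C8 is attached to N6, the amino group is still on N6, and C9 has become a terminal methylene doubly bonded to N2.

Which bonds must change? N6-C8 forms and C9-C8 breaks. C9-N2 rises to a double bond, and N6-N2 drops to a single bond. The reacting atoms C8, C9, N2 and N6 form a ring of four atoms at the transition state.

What would you say with nothing but these drawings? A forecaster tried exactly that. The forecaster reasoned that the cyano carbon could keep a partial bond to both ends of the chain at once. It thought that the amino lone pair would steady the positive character of the nitrogen chain, so the barrier should stay under that of a plain alkyl shift. The forecaster judged that breaking a carbon-carbon bond while the new bond is only partly made would still be costly. It expected the product to lie somewhat below the reactant, so the transition state should sit midway and be central. The forecaster argued that the two bonds share the same migrating atom, so neither should lead and both should change together. It pictured a single saddle, and the path should therefore run in one stage.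

Now we walk the path. Two conventions come in here. For the energies, the level is B3LYP-D3(BJ)/def2-SVP in the gas phase and the energies are given in electronic energy, unless something else is named; a barrier is counted from the minimum at the reactant end of the path. For the bonds, the bond orders are of Wiberg's kind, in the IAO basis.

Where does C8 stand between its two partners on the way up? In the calculation, 27% into the stretch of the path in which the bonds change, the electronic energy at B3LYP-D3(BJ)/def2-SVP in the gas phase stands at 45.6 kcal/mol above the minimum at the reactant end of the path; N6-C8 is 1.82 Å long (bond order 0.29), C9-C8 is 1.58 Å long (0.94).

Keep your eye on the same two distances and on the energy, and move on past the top. There, 75% into that stretch the energy stands at 70.6 kcal/mol; N6-C8 is 1.48 Å long (bond order 0.90), C9-C8 is 2.01 Å long (0.35).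

How high is the top itself? The path's own level gives a barrier of 72.1 kcal/mol in electronic energy above the minimum at the reactant end of the path at B3LYP-D3(BJ)/def2-SVP in the gas phase. A second energy on the same geometry yields a barrier of 76.7 kcal/mol in electronic energy above the minimum at the reactant end of the path at ωB97M-V/def2-TZVP//B3LYP-D3(BJ)/def2-SVP in the gas phase. On the height, then: the blind forecast of 40.0 kcal/mol for the barrier in electronic energy above the minimum at the reactant end of the path at B3LYP-D3(BJ)/def2-SVP in the gas phase lies 32.1 kcal/mol under the calculated value.

Where on the path does the saddle lie? Computed, the transition state lies at 68% of the stretch of the path in which the bonds change. The blind forecast that the transition state would be central does not hold: judged by how far the bond changes have come, the transition state is late.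

And the sequence of the two bonds at C8? For the new bond, N6-C8 is half changed at 50% of the stretch of the path in which the bonds change. For the old one, C9-C8 is half changed at 66% of that stretch. Turning to the sequence, the blind forecast that the two bonds would change together along the path has the numbers leaning against it: they put N6-C8 ahead of C9-C8, though not by enough on every measure for a firm call.

That leaves the number of stages, where the forecast that the path would run in one stage holds: along the path the bonds change in one stage.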